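For `C[C:8]1=[C:7]([NH2:9])[CH2:5]CC1=O>>C[C:8]1([C-:7]=[NH2+:9])C(=O)C[CH2:5]1`, where C5-C8 has to be made and C5-C7 has to be broken, how high is the barrier of this step, and what margin belongs to a further step of its class?

This step is classed by the bonds that change in it: a carbon-carbon bond forms, a carbon-carbon bond breaks, a carbon-nitrogen single bond becomes a double bond and a carbon-carbon double bond becomes a single bond; the other members are steps that start from one molecule, taken from a public data set and computed anew, that share this pattern. The class takes in which changing bonds share an atom and leaves out all else in a structure; in size the members go up to 10 non-hydrogen atoms.

The reactant is a five-membered ring built from C8, C7, C5, one further methylene carbon and a ketone carbon. C8 and C7 share the ring's carbon-carbon double bond. C8 carries a methyl group and is bonded to the ketone carbon. C7 carries the amino group, whose nitrogen is N9, and is bonded to C5, a methylene carbon of the ring. Neither C7 nor C8 bears a hydrogen.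

In the step C5-C7 breaks and C5-C8 forms: the methylene carbon C5 exchanges C7 for C8 as its bonding partner. C7-C8 drops to a single bond and C7-N9 rises to a double bond. At the saddle point C5, C7 and C8 are the three labelled atoms that form a ring, and N9 lies outside it.

The product holds a new four-membered ring, a cyclobutanone closed by C5-C8. C8 is now a quaternary carbon bearing the methyl group, the ketone carbon, C5 and, outside the ring, C7. C7 bears a formal negative charge and has two neighbours, C8 and N9; N9 bears a formal positive charge and two hydrogens.

In this class one molecule passes through the saddle point; level, geometries and harmonic frequencies: B3LYP-D3(BJ)/def2-SVP; an ideal gas, 298.15 K, 1 atm; barriers count from the minimum at the reactant end of the path. To the electronic barrier are added the changes in zero-point energy and thermal enthalpy and the entropy term, which is minus the temperature times the change in entropy. The electronic barrier of this step, 91.8 kcal/mol, becomes 90.1 kcal/mol in free energy: the correction amounts to -1.7 kcal/mol. The class is counted over 110 steps: their median correction is -1.6 kcal/mol, and four in five of them fall between -2.5 kcal/mol and -0.8 kcal/mol; the step told here lies inside that range. Taking 1.6 kcal/mol off the electronic barrier of each of these steps gave the one in free energy to within 0.9 kcal/mol in at least four cases in five: the margin to keep. Here: 91.8 kcal/mol less 1.6 kcal/mol leaves 90.2 kcal/mol, against 90.1 kcal/mol computed: 0.1 kcal/mol apart, inside the margin.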